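Which groups sit on the reacting atoms? In `C/[CH:9]=[S+:5]/[O-:1]` the carbon C9 carries a methyl group and one hydrogen and is double-bonded to S5, which bears the formal positive charge. O1, bonded to S5, bears the formal negative charge and carries no other group. In `C[C:4]#[C:3]c1ccoc1` the triple bond runs between C4, which carries a methyl group, and C3, which carries a furan ring. Each partner therefore has two different ends, and what has to be known is which end meets which.

Two bonds form on each path. On path 1, `C/[CH:9]=[S+:5]/[O-:1].C[C:4]#[C:3]c1ccoc1>>C[C@H:9]1[S:5][O:1][C:3](c2ccoc2)=[C:4]1C`, the new bonds are C9-C4 and O1-C3, and the product is `CC1=C(c2ccoc2)OS[C@@H]1C`. On path 2, `C/[CH:9]=[S+:5]/[O-:1].C[C:4]#[C:3]c1ccoc1>>C[C@@H:9]1[S:5][O:1][C:4](C)=[C:3]1c1ccoc1`, they are C9-C3 and O1-C4, and the product is `C[C:4]1=[C:3](c2ccoc2)[C@H:9](C)[S:5][O:1]1`. Both products are rings of five atoms in which C9 is bonded to S5 and S5 to O1. In the product of path 1, C9 stands next to the carbon with the methyl group, and O1 next to the carbon with the furan ring. In the product of path 2, these neighbours are exchanged. On both paths the reacting atoms form a ring of five atoms at the transition state.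

What could be expected from the structures alone? The forecaster reasoned that C9 would be the nucleophilic end of the dipole and O1 the electrophilic end, which is probably mistaken, since in a sulfine such as this the oxygen is normally the nucleophilic end. The forecaster reasoned that the furan ring on C3 would spread the charge or radical character developing there once C4 took the new bond. The forecaster expected that C9 should bond to C4, with O1 closing onto C3. Path 2 would pair the ends the other way round, which the forecaster, on its view of the dipole, judged to be electronically mismatched. The forecaster argued that the methyl group on C9 would meet the methyl group on C4 on path 1, and that on path 2 it would have to approach the furan ring on C3. The forecaster expected that path 1 would have the lower barrier. The forecaster reasoned that one aryl and one alkyl group would polarise the alkyne only moderately, and it guessed a figure for the gap.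

Energies are given in electronic energy at ωB97M-V/def2-TZVP//B3LYP-D3(BJ)/def2-SVP in the gas phase, unless something else is named, and a barrier is counted from the separated molecules. The blind forecast that path 1 would have the lower barrier does not hold: the barrier in electronic energy above the separated molecules at ωB97M-V/def2-TZVP//B3LYP-D3(BJ)/def2-SVP in the gas phase on path 1, 23.3 kcal/mol, is higher than that on path 2, 21.4 kcal/mol. On the size of the gap, the blind forecast of 2.5 kcal/mol for the gap by which path 1 would lie below the other, both barriers taken in electronic energy above the separated molecules at ωB97M-V/def2-TZVP//B3LYP-D3(BJ)/def2-SVP in the gas phase, came out 4.4 kcal/mol too large.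

A barrier is one number; the geometry of each saddle point is a separate question. How far apart are the atoms that must bond? The calculation has C9-C4 at 2.17 Å and O1-C3 at 2.29 Å at the transition state of path 1. The other orientation shows C9-C3 at 2.30 Å and O1-C4 at 2.06 Å at the transition state of path 2.

A distance alone leaves open how much bonding exists at that point, and a second measure is needed. By bond order is meant the Wiberg bond order in the IAO basis, at B3LYP-D3(BJ)/def2-SVP. How far has each new bond come? C9-C4 has made 38% of its change in bond order at the transition state of path 1, and O1-C3 has made 23% of its change in bond order. On the other path, C9-C3 has made 31% of its change in bond order at the transition state of path 2, and O1-C4 has made 31% of its change in bond order. C9-C3 and O1-C4 are about equally far along at the transition state of path 2. And where do these saddle points stand between the two sides of the reaction? The transition state is early in both paths.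

With the geometries in hand, the two orientations can be set side by side. Path 2 is favoured over path 1, of the paths computed, and the barrier in electronic energy above the separated molecules at ωB97M-V/def2-TZVP//B3LYP-D3(BJ)/def2-SVP in the gas phase of path 2 lies 1.9 kcal/mol below that of path 1.

What about the two rings once they are closed? The reaction energy in electronic energy between the separate, relaxed molecules of the two sides at ωB97M-V/def2-TZVP//B3LYP-D3(BJ)/def2-SVP in the gas phase on path 2, -51.4 kcal/mol, is lower than that on path 1, -49.5 kcal/mol.

One check remains, on the functional used for the geometries. The barrier in electronic energy above the separated molecules at B3LYP-D3(BJ)/def2-SVP in the gas phase on path 2, 11.5 kcal/mol, is lower than that on path 1, 12.8 kcal/mol.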